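Two bonds have to break in `O=[c:1]1[o:2][c:9](-c2ccc(C3OCCO3)s2)[n:6][s:7]1>>O=[C:1]=[O:2].c1cc([C:9]#[N+:6][S-:7])sc1C1OCCO1`, C9-O2 and S7-C1, and no bond between new partners has to form. As drawn, from left to right, this step is a loss of carbon dioxide from a 1,3,4-oxathiazol-2-one to a nitrile sulfide. The reactant `O=[c:1]1[o:2][c:9](-c2ccc(C3OCCO3)s2)[n:6][s:7]1` is built on a five-membered ring of two carbons, one oxygen, one nitrogen and one sulfur. Within that ring, C1 carries a carbonyl oxygen outside the ring and is bonded to O2 and S7, while C9 is bonded to O2 and N6, and S7 is bonded to N6. No hydrogen stands on any of C1, C9, N6 or S7. The one substituent on C9 is a thiophene ring, attached through a carbon next to the thiophene's sulfur. The thiophene's second carbon next to that sulfur bears a dioxolane ring, joined through the carbon that lies between the two dioxolane oxygens. Two separate molecules stand on the product side. One is carbon dioxide, `O=[C:1]=[O:2]`, which holds C1, O2 and the carbonyl oxygen of the reactant. In it, C1-O2 rises to a double bond. The other is the nitrile sulfide `[S-:7][N+:6]#[C:9]c1ccc(C2OCCO2)s1`, in which C9-N6 is drawn as a triple bond. N6 bears a formal positive charge there, and S7, bonded to N6 alone, bears a formal negative charge. The reactant as drawn has no formal charges on these atoms. A reaction energy is the difference between the separate, relaxed molecules of the two sides; only the level of the energy changes: the geometries are those of B3LYP-D3(BJ)/def2-SVP; the energies are electronic, in the gas phase. From M06-2X/def2-TZVP to ωB97M-V/def2-TZVP this step's reaction energy goes from 17.0 kcal/mol to 21.9 kcal/mol: the reaction energy shifts by +4.9 kcal/mol. Within the class, over 261 counted steps, the median shift is +4.7 kcal/mol and eight of ten fall between +4.4 kcal/mol and +5.0 kcal/mol; among those counted, this step lies inside that span. Given a further step of the class, the reaction energy at ωB97M-V/def2-TZVP is estimated as the one at M06-2X/def2-TZVP plus 4.7 kcal/mol, allowing 0.3 kcal/mol, as far as that span reaches from the median; what the margin covers is the shift's spread among the counted steps, not the error of either level. Applied to this step, the rule turns 17.0 kcal/mol into 21.7 kcal/mol (plus 4.7 kcal/mol); the calculation at ωB97M-V/def2-TZVP has 21.9 kcal/mol; 0.2 kcal/mol apart, inside the margin.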